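The forecaster's first thought on seeing the structures was that a five-membered ring would contract to a three-membered one. Let us put both on the board: the reactant `[H]/N=[C:6]1/C[CH:3]=[C:4](N)[N:2]1O` and the product `[H]/N=[C:6]1/C[C@H:3]1/[C:4](N)=[N:2]/O`. In the reactant, C6 carries the exocyclic imine and is bonded to N2, the ring nitrogen that bears the hydroxyl group. C3 and C4 share the ring double bond, and C4 carries the amino group. In the product, C6 has left N2 and sits on C3 instead. We read the changes off the drawings. N2-C6 breaks. C6-C3 forms. N2-C4 rises to a double bond. C4-C3 drops to a single bond. The four reacting atoms, C6, N2, C4 and C3, make a ring of four at the transition state.

Now the reasoning from the structures alone. The forecaster pictured C6 migrating from nitrogen to carbon while bridging both at once. It reasoned that such a migration would lack an easy orbital pathway, so the barrier should be intrinsically costly. The forecaster thought that the small ring being made would add to that cost. It reasoned that the amino group on C4, the hydroxyl group on N2 and the imine on C6 could soften the cost somewhat, but that none of them would remove it. The forecaster judged that the product would lie above the reactant, so the transition state should look like the product. On the lengths, the forecaster expected both changing bonds to be stretched to about the same distance. It reasoned that the breaking bond should be the slightly shorter of the two, since the migrating carbon would still be partly bound to nitrogen.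

We turn to the calculation, geometry to begin with. As for the course of the path, the path has a single stage. The saddle point has a single imaginary frequency of 476i cm-1, and in that motion C6-C3 makes up 77% of the stretching of the two forming and breaking bonds in the imaginary mode. For the new bond the calculation gives C6-C3 measuring 1.95 Å at the transition state, on its way to C6-C3 measuring 1.47 Å at the product end of the path. On this length: the blind forecast of 2.10 Å for C6-C3 at the transition state came out 0.15 Å too long, which counts as a hit. For the old bond we start from N2-C6 measuring 1.42 Å at the reactant end of the path, and the calculation gives N2-C6 measuring 2.10 Å at the transition state. On this length: the forecast of 2.00 Å for N2-C6 came out 0.10 Å too short, which counts as a hit. The guess that the breaking bond would be the shorter of the two does not hold, though: N2-C6 is longer than C6-C3 at the transition state.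

Next we ask what the electrons are doing, and a word on definitions belongs here: charges are IAO charges and bond orders are Wiberg bond orders in the IAO basis, at B3LYP-D3(BJ)/def2-SVP. The calculation gives a bond order of 0.44 for C6-C3 at the transition state and a bond order of 0.32 for N2-C6. The two bonds that change their order show a bond order of 1.43 for N2-C4 and a bond order of 1.23 for C4-C3. Nitrogen is where we look for charge: the calculation gives N2 with a charge of -0.06 e at the reactant end of the path and N2 with a charge of -0.23 e at the transition state. The migrating carbon is C6 with a charge of 0.26 e at the reactant end of the path and C6 with a charge of 0.27 e at the transition state.

How far along the change does the saddle point sit? By bond order, C6-C3 has covered 45% of the way to its product bond order, and N2-C6 has covered 70% of the way to its product bond order. On average the two forming and breaking bonds stand at 58% of their change in bond order. On the position of the saddle point: the blind forecast that the transition state would be late does not hold: this is a central transition state.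

That leaves the energies, and the convention comes with them: what follows is electronic energy at ωB97M-V/def2-TZVP on geometries from B3LYP-D3(BJ)/def2-SVP in the gas phase wherever nothing else is named, with each barrier counted from the minimum at the reactant end of the path. Between the two ends the calculation gives a 24.7 kcal/mol reaction energy in electronic energy between the minima at the two ends of the path at ωB97M-V/def2-TZVP//B3LYP-D3(BJ)/def2-SVP in the gas phase. For the climb, the geometry level itself gives a barrier of 61.9 kcal/mol in electronic energy above the minimum at the reactant end of the path at B3LYP-D3(BJ)/def2-SVP in the gas phase. A second functional gives a barrier of 64.6 kcal/mol in electronic energy above the minimum at the reactant end of the path at M06-2X/def2-TZVP//B3LYP-D3(BJ)/def2-SVP in the gas phase. The value we keep on the board is a barrier of 64.3 kcal/mol in electronic energy above the minimum at the reactant end of the path at ωB97M-V/def2-TZVP//B3LYP-D3(BJ)/def2-SVP in the gas phase. On the barrier: the blind forecast of 50.0 kcal/mol for the barrier in electronic energy above the minimum at the reactant end of the path at ωB97M-V/def2-TZVP//B3LYP-D3(BJ)/def2-SVP in the gas phase came out 14.3 kcal/mol too low.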